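Oxygen transfer from a peracid to a double bond: that was what the forecaster thought on seeing `O=C/[CH:8]=[CH:10]/Cl.C[C:9](=[O:3])[O:2][OH:5]>>O=C[C@H:8]1[C@H:10](Cl)[O:5]1.C[C:9]([OH:3])=[O:2]`. Read off the drawing, the job is plain enough. The terminal peroxide oxygen O5 has to end up bridging C8 and C10 in a three-membered ring. For that, C8-O5 forms and C10-O5 forms, the peroxide link O5-O2 breaks, O5-H5 breaks, and H5-O3 forms on the carbonyl oxygen of the departing acid. To fix the names, partner A is `O=C/[CH:8]=[CH:10]/Cl`, which bears C8 and C10, and partner B is `C[C:9](=[O:3])[O:2][OH:5]`, which bears O2, O3, O5, H5 and C9. The aldehyde group hangs on C8 and the chlorine on C10.

The forecaster reasoned that the aldehyde group would pull electron density out of the double bond. It reasoned that the chlorine would withdraw as well and should give hardly anything back. The forecaster pictured O5 as the electrophile in the transfer, so it expected a depleted alkene to make the step harder than it would be for a plain alkyl alkene. The forecaster assumed that the two molecules would first settle into a complex lying below the separated pair, and it guessed the barrier counted from there on that footing. On geometry, the forecaster expected the peroxide link to be clearly stretched yet still some way from broken at the top of the hill. The forecaster thought H5 would already lean toward O3 in the starting complex, and it expected the hydrogen to have moved only part of the way across. The forecaster argued that the depleted substrate should push the saddle point later than for a plain alkene, and it concluded that the transition state would be central.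

Now to the optimised saddle point, in which the aldehyde carbonyl group is s-cis to the reacting double bond beside it. The peroxide link comes up for inspection at the start, and the structure shows O5-O2 measuring 1.43 Å at the reactant end of the path and then O5-O2 measuring 1.81 Å at the transition state. On that distance, the forecast of 1.85 Å for O5-O2 is 0.04 Å longer than the calculated value and counts as a hit. The hydrogen is the next thing to look at. Its old bond appears as O5-H5 measuring 1.03 Å, and its new contact as H5-O3 measuring 1.57 Å. The forecast of 1.35 Å for H5-O3 is 0.22 Å shorter than the calculated value. For the two new ring bonds, C8-O5 at the transition state, 2.18 Å, is longer than C10-O5, 1.83 Å.

Distances alone do not say how much bonding has shifted, and for that a word on bookkeeping is needed: the bond orders are of Wiberg's kind, in the IAO basis and the charges are IAO charges, at B3LYP-D3(BJ)/def2-SVP. Counted this way, O5-O2 stands at 46% of its change in bond order at the transition state, and C10-O5 stands at 45% of its change in bond order. On the other carbon, C8-O5 stands at 29% of its change in bond order. The hydrogen transfer is tallied the same way: H5-O3 stands at 24% of its change in bond order, while O5-H5 stands at 8% of its change in bond order. Across the set, the several forming and breaking bonds have made 30% of their change in bond order on average. As to where the saddle point lies along the way, the blind forecast that the transition state would be central does not hold: the saddle point is early.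

The direction of electron flow can be read from the fragment charges: partner A has given up 0.19 e of charge at the transition state.

What remains is the height of the hill. The convention for the energies is this: what follows is electronic energy at ωB97M-V/def2-TZVP on geometries from B3LYP-D3(BJ)/def2-SVP in the gas phase wherever nothing else is named, with each barrier counted from the complex of the two partners. A split of the cost between the two molecules is available from the separated molecules, where the 5.2 kcal/mol of electronic energy to distort partner A, the 24.9 kcal/mol of electronic energy to distort partner B and the electronic interaction energy of -10.3 kcal/mol between them add up to the barrier of 19.8 kcal/mol in electronic energy above the separated molecules at B3LYP-D3(BJ)/def2-SVP in the gas phase. Over the whole step the energy change is a reaction energy in electronic energy between the minima at the two ends of the path at ωB97M-V/def2-TZVP//B3LYP-D3(BJ)/def2-SVP in the gas phase that comes to -49.7 kcal/mol. From the complex, the calculation finds a barrier of 38.5 kcal/mol in electronic energy above the complex of the two partners at ωB97M-V/def2-TZVP//B3LYP-D3(BJ)/def2-SVP in the gas phase. Set against that figure, the blind forecast of 23.0 kcal/mol for the barrier in electronic energy above the complex of the two partners at ωB97M-V/def2-TZVP//B3LYP-D3(BJ)/def2-SVP in the gas phase lies 15.5 kcal/mol under the calculated value.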